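Student: when somebody quotes "the barrier" of this cycloaddition, which number do they mean?

Tutor: Start with the structures as drawn, `CC(=O)[N-:1][N+:5](C)=[CH2:2]` and `Br[C:4]#[CH:3]`. In the first molecule N5 carries a methyl group and a formal positive charge, and it sits between the methylene carbon C2 and N1. N1 carries the formal negative charge and an acetyl group. In the second molecule C4 bears the bromine and C3 bears a hydrogen. C2-C4 forms and N1-C3 forms, so a five-membered ring closes, giving `CC(=O)[N:1]1[CH:3]=[C:4](Br)[CH2:2][N:5]1C`. C2-N5 drops to a single bond, and C4-C3 drops to a double bond.

Without a computer, how high would one put the climb? The forecaster reasoned that the acetyl group spreads the negative charge of N1 into the carbonyl group, that this steadies the starting molecule, and that the barrier should go up somewhat for it. It thought the bromine would help a little by bringing down the frontier orbitals of the alkyne. The forecaster also assumed that an alkyne should react somewhat more sluggishly than an alkene and that bending it would cost energy. For the reaction energy, the forecaster argued that two pi bonds are exchanged for two sigma bonds and that the charge separation would be quenched. It expected the steadied starting molecule to take away some of that driving force.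

Before any energy, the convention: the level is ωB97M-V/def2-TZVP//B3LYP-D3(BJ)/def2-SVP in the gas phase and the energies are given in electronic energy, unless something else is named; a barrier is counted from the separated molecules. For the climb to the saddle point the calculation gives a 12.1 kcal/mol barrier in electronic energy above the separated molecules at ωB97M-V/def2-TZVP//B3LYP-D3(BJ)/def2-SVP in the gas phase. The blind forecast of 18.0 kcal/mol for the barrier in electronic energy above the separated molecules at ωB97M-V/def2-TZVP//B3LYP-D3(BJ)/def2-SVP in the gas phase came out 5.9 kcal/mol too high. The ring closure comes out with a reaction energy of -66.1 kcal/mol in electronic energy between the separate, relaxed molecules of the two sides at ωB97M-V/def2-TZVP//B3LYP-D3(BJ)/def2-SVP in the gas phase. On that energy, the blind forecast of -48.0 kcal/mol for the reaction energy in electronic energy between the separate, relaxed molecules of the two sides at ωB97M-V/def2-TZVP//B3LYP-D3(BJ)/def2-SVP in the gas phase came out 18.1 kcal/mol too high.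

Now the starting point of the count. The two partners can form a complex, and from there the same saddle point stands as a 13.3 kcal/mol barrier in electronic energy above the complex of the two partners at ωB97M-V/def2-TZVP//B3LYP-D3(BJ)/def2-SVP in the gas phase. At the level of the geometry itself, counted from the complex of the two partners the barrier in electronic energy at B3LYP-D3(BJ)/def2-SVP in the gas phase is 3.2 kcal/mol higher than counted from the separated molecules. The depth of the complex is no sharp number here: in a double-zeta basis close partners borrow each other's basis functions, and that lowers both the complex and the transition state by a few kcal/mol against the separated molecules.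

Next the level of theory, on the same geometries: with the saddle point and the minima on both sides kept as optimised at B3LYP-D3(BJ)/def2-SVP, the barrier in electronic energy above the separated molecules in the gas phase comes to 7.2 kcal/mol at B3LYP-D3(BJ)/def2-SVP, 9.1 kcal/mol at PBE0-D3(BJ)/def2-TZVP, 13.2 kcal/mol at ωB97X-D/def2-TZVP and 12.1 kcal/mol at ωB97M-V/def2-TZVP. Set against the geometry's own level, in electronic energy in the gas phase, the change from B3LYP-D3(BJ)/def2-SVP to PBE0-D3(BJ)/def2-TZVP//B3LYP-D3(BJ)/def2-SVP raises the barrier, counted from the separated molecules, by 1.9 kcal/mol. Likewise, in electronic energy in the gas phase, the change from B3LYP-D3(BJ)/def2-SVP to ωB97X-D/def2-TZVP//B3LYP-D3(BJ)/def2-SVP raises the barrier, counted from the separated molecules, by 6.0 kcal/mol.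

The media come at the end. For acetonitrile in one model, going from the gas phase to a conductor-like polarizable continuum model of acetonitrile at B3LYP-D3(BJ)/def2-SVP, in electronic energy, raises the barrier, counted from the separated molecules, by 2.3 kcal/mol. In the other model, going from the gas phase to the SMD (solvation model based on density) continuum model of acetonitrile at B3LYP-D3(BJ)/def2-SVP, in electronic energy, moves the barrier, counted from the separated molecules, by 0.8 kcal/mol, which counts as about the same. For toluene, going from the gas phase to a conductor-like polarizable continuum model of toluene at B3LYP-D3(BJ)/def2-SVP, in electronic energy, raises the barrier, counted from the separated molecules, by 1.3 kcal/mol. Finally, going from the gas phase to the SMD (solvation model based on density) continuum model of toluene at B3LYP-D3(BJ)/def2-SVP, in electronic energy, moves the barrier, counted from the separated molecules, by 0.0 kcal/mol, which counts as about the same.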